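Let us begin with what sits on the ring. On the left of the board we draw `C[C@@H:4]1[O:5][CH:1]=[C:8]1c1ccoc1`: a four-membered ring of C4, O5, C1 and C8. C4 carries a methyl group and one hydrogen. C1 carries one hydrogen and lies between O5 and C8. C8 carries a furan ring, attached directly to this end of the ring double bond. On the right we draw `C/[CH:4]=[C:8](/c1ccoc1)[CH:1]=[O:5]`: the four-membered ring is gone, the methyl group remains on C4, the furan ring remains on C8, and C1 and O5 now make up an aldehyde group on C8.

As drawn, from left to right, this step is a four-electron ring opening of a 2H-oxete.

Now we read the changes off the drawing. The O5-C4 bond breaks. O5-C1 rises to a double bond, C8-C4 rises to a double bond, and C1-C8 drops to a single bond. Four bonds change, and one of them is lost outright.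

That leaves us with several questions. How far has O5-C4 stretched at the saddle point? Have the two new double bonds taken shape by then, and what remains of the double bond between C1 and C8? Does O5 take on charge as it lets go of C4? And how high is the pass?

Take the breaking bond. The calculation has O5-C4 at 1.48 Å at the reactant end of the path and O5-C4 at 2.04 Å at the transition state.

Next come the bond orders, and a word on terms: charges are IAO charges and bond orders are Wiberg bond orders in the IAO basis, at B3LYP-D3(BJ)/def2-SVP. O5-C4 has made 51% of its change in bond order at the transition state, with an O5-C4 bond order of 0.48. Now the other three bonds on our list. They show an O5-C1 bond order of 1.41, a C8-C4 bond order of 1.20 and a C1-C8 bond order of 1.42.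

We turn to the oxygen. In the calculation we see a charge of -0.37 e on O5 at the reactant end of the path and a charge of -0.43 e on O5 at the transition state. The carbon on the other side of the breaking bond has a charge of 0.12 e on C4 at the reactant end of the path and a charge of 0.11 e on C4 at the transition state.

Where does all this put the saddle point on the path, and do the bonds change in separate stages? The saddle point is central, and along the path the bonds change in one stage.

That brings us to the energies. What follows is electronic energy at ωB97M-V/def2-TZVP on geometries from B3LYP-D3(BJ)/def2-SVP in the gas phase wherever nothing else is named, with each barrier counted from the minimum at the reactant end of the path. The climb comes out as a 32.0 kcal/mol barrier in electronic energy above the minimum at the reactant end of the path at ωB97M-V/def2-TZVP//B3LYP-D3(BJ)/def2-SVP in the gas phase. Where does the step end? The step closes with a reaction energy of -20.2 kcal/mol in electronic energy between the minima at the two ends of the path at ωB97M-V/def2-TZVP//B3LYP-D3(BJ)/def2-SVP in the gas phase.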